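`CC(C)Oc1cc[c:7]([N:8]=[N+:9]=[N-:1])[n:6]c1>>CC(C)Oc1cc[c:7]2[n:8][n:9][n:1][n:6]2c1`

`c1coc(-c2cc[c:7]([N:8]=[N+:9]=[N-:1])[n:6]c2)n1>>c1coc(-c2cc[c:7]3[n:8][n:9][n:1][n:6]3c2)n1`

One class holds both reactions shown: taken from left to right as drawn, either one is an azide-tetrazole ring closure.

In the isopropoxy member and the oxazol-2-yl member alike, the reacting atoms are the same: N6 of a pyridine ring, the neighbouring ring carbon C7, and the three nitrogens N8, N9 and N1 of the azide group that C7 carries. On the left-hand side of each reaction stands the open azide, a chain running from C7 through N8 and N9 to the terminal atom N1, with formal charges on N9 and N1. On the right-hand side stands a fused bicycle with no formal charges: N6-N1 is the new bond, and it closes a ring of five atoms, C7, N8, N9, N1 and N6, which shares C7 and N6 with the six-membered ring. No bond between two atoms is gone as drawn. C7-N8, a single bond on the left-hand side, and N9-N1, a double bond there, stand as bonds of the new ring on the right-hand side. The changed group is an isopropoxy group, bound through oxygen, in the isopropoxy member and an oxazol-2-yl group, bound through its ring carbon between oxygen and nitrogen, in the oxazol-2-yl member. On each side it stands on the ring carbon opposite C7, one ring carbon away from N6.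

A difference of 1.0 kcal/mol or less is too close to call; above that, the lower reaction energy is the more negative or less positive one; right-hand side less left-hand side, taken between the reactant and the product, each at its lowest located minimum: that is either member's reaction energy; the reaction energies compared are electronic ones, for the gas phase; reactants and products keep the structures optimised at B3LYP-D3(BJ)/def2-SVP, at whichever level their energy is computed.

The isopropoxy member's reaction energy at B3LYP/def2-SVP amounts to 1.6 kcal/mol, the oxazol-2-yl member's to 2.9 kcal/mol: a difference of 1.3 kcal/mol, and the isopropoxy member lies lower.

For the reaction energy at B3LYP-D3(BJ)/def2-SVP the calculation returns 0.8 kcal/mol for the isopropoxy member and 2.1 kcal/mol for the oxazol-2-yl member: a difference of 1.3 kcal/mol, and the isopropoxy member lies lower.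

The oxazol-2-yl member's reaction energy less the isopropoxy member's equals the energy of an exchange on paper, in which the oxazol-2-yl member's reaction runs forwards and the isopropoxy member's backwards.

The shifts from B3LYP/def2-SVP to B3LYP-D3(BJ)/def2-SVP are -0.8 kcal/mol (the isopropoxy member) and -0.8 kcal/mol (the oxazol-2-yl member): the difference stays at +1.3 kcal/mol, the same to the tenth.

The count for this class covers 447 pairs built from 391 reactions: the median shift of a reaction energy is 0.7 kcal/mol in size, the median change of a difference 0.1 kcal/mol; eight in ten differences change by 0.1 kcal/mol or less; 166 pairs can be ranked at B3LYP/def2-SVP, and at B3LYP-D3(BJ)/def2-SVP the ranking is unchanged in 159, reversed in none and lost, as too close, in 7; the pairs counted for the class include this pair.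

If a pair is a new one of this class, no correction is applied: the difference at B3LYP/def2-SVP is taken over at B3LYP-D3(BJ)/def2-SVP, and eight times out of ten that misses by 0.1 kcal/mol or less; of the 166 ranked pairs the ranking survives in 159; for a single reaction energy the median shift is 0.7 kcal/mol: at least twice a difference's 0.1 kcal/mol; the 0.1 kcal/mol reflects how the differences scatter, not how accurate either level is.

In this pair the difference is the same to the tenth at both settings, within the rule's 0.1 kcal/mol; the isopropoxy member stays the lower member, at B3LYP/def2-SVP and at B3LYP-D3(BJ)/def2-SVP.

How often such an estimate holds was counted on some computed cases of the class; for further cases it may hold less often.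

The reaction energies are better taken from ωB97M-V/def2-TZVP, which on the same geometries gives -5.3 kcal/mol for the isopropoxy member and -3.7 kcal/mol for the oxazol-2-yl member. In electronic energy each step is therefore downhill, not uphill.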